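The forecaster's first thought on seeing the structures was that the two molecules should suit each other electronically. The step is drawn as `Fc1c(F)c(F)c([N:2]=[N+:6]=[N-:3])c(F)c1F.CN(C)[CH:5]=[CH2:7]>>CN(C)[C@@H:5]1[N:2](c2c(F)c(F)c(F)c(F)c2F)[N:6]=[N:3][CH2:7]1`. The step drawn here, read from left to right, is a 1,3-dipolar cycloaddition of an azide to an alkene. Partner A is `[N-:3]=[N+:6]=[N:2]c1c(F)c(F)c(F)c(F)c1F`, which bears N2, N3 and N6, and partner B is `[CH2:7]=[CH:5]N(C)C`, which bears C5 and C7.

Which atoms have to meet? Two bonds form, N2-C5 and N3-C7, and they close a ring of five atoms in the product. The azide chain runs N2, N6, N3, with the fluorinated ring on N2 and N3 at the free end. In partner B, C5 bears the dimethylamino group and C7 is the methylene end.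

How should these groups act on each other? The forecaster reasoned that the amino group would push density onto C7 and make that end a strong nucleophile. It reasoned that the five fluorine atoms would drain density from the azide and make N3 a good electrophile. The forecaster concluded that the contact between C7 and N3 should be the productive one.

What should the transition state look like? Such lopsided charge flow should give a markedly asynchronous structure. The forecaster expected N3-C7 to stand at a distance typical of a forming carbon-nitrogen bond. N2-C5 was expected to lag well behind that. The forecaster judged that the transition state should lie early, with both new bonds still long. The forecaster reasoned that such strong matching should keep the barrier above the complex low.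

What lies between the two ends of the path? The calculation locates a saddle point with a single imaginary frequency of 222i cm-1. Within that motion, N2-C5 makes up 15% of the stretching of the two forming bonds in the imaginary mode, and N3-C7 makes up 85% of the stretching of the two forming bonds in the imaginary mode.

How long are the new bonds at that point? The optimised structure has N2-C5 at 2.49 Å at the transition state, and the forecast of 2.65 Å for N2-C5 came out 0.16 Å too long. The other side of the forming ring has N3-C7 at 2.00 Å, and the forecast of 2.05 Å for N3-C7 came out 0.05 Å too long, which counts as a hit. The product has N2-C5 at 1.50 Å at the product end of the path and N3-C7 at 1.47 Å.

Charges are IAO charges and bond orders are Wiberg bond orders in the IAO basis, at B3LYP-D3(BJ)/def2-SVP. The two forming bonds show N2-C5 with a bond order of 0.13 at the transition state and N3-C7 with a bond order of 0.46. The bonds already present in the partners stand at N2-N6 with a bond order of 1.32, C5-C7 with a bond order of 1.40 and N3-N6 with a bond order of 2.02. N2-C5 has covered 14% of the way to its product bond order, and N3-C7 has covered 46% of the way to its product bond order. The two forming bonds have made 30% of their change in bond order on average. The blind forecast that the transition state would be early holds: the saddle point is early.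

Does the path pass through anything on the way? Along the path the bonds change in one stage.

What has crossed between the partners at the saddle point? Partner B has given up 0.36 e of charge at the transition state, and partner A has taken up 0.36 e of charge at the transition state. Among the frontier orbitals, the gap from the HOMO of partner A to the LUMO of partner B at B3LYP-D3(BJ)/def2-SVP, 8.0 eV, is larger than the gap from the HOMO of partner B to the LUMO of partner A at B3LYP-D3(BJ)/def2-SVP, 3.5 eV.

Now the energies. Here the level is M06-2X/def2-TZVP//B3LYP-D3(BJ)/def2-SVP in the gas phase, energies are told in electronic energy and a barrier is measured from the complex of the two partners, save where something else is named. The step as a whole comes to a -22.7 kcal/mol reaction energy at M06-2X/def2-TZVP//B3LYP-D3(BJ)/def2-SVP in the gas phase, in electronic energy, between the minima at the two ends of the path.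

What does it cost to bend the partners into shape? The electronic distortion energy of partner A at B3LYP-D3(BJ)/def2-SVP in the gas phase, 24.1 kcal/mol, is larger than that of partner B, 5.4 kcal/mol. Against that stands an electronic interaction energy of -27.3 kcal/mol between the two distorted partners at the transition state at B3LYP-D3(BJ)/def2-SVP in the gas phase.

How high is the saddle point, then? The calculation gives a barrier of 15.5 kcal/mol at M06-2X/def2-TZVP//B3LYP-D3(BJ)/def2-SVP in the gas phase, in electronic energy, above the complex of the two partners. The blind forecast of 9.5 kcal/mol for the barrier in electronic energy above the complex of the two partners at M06-2X/def2-TZVP//B3LYP-D3(BJ)/def2-SVP in the gas phase came out 6.0 kcal/mol too low.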